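`Clc1ccccc1[C:2]1=[CH:4][CH2:7]O[CH2:8]1>>Clc1ccccc1-[c:2]1[cH:4][cH:7]o[cH:8]1.[H][H]`

`FC(F)(F)O[C:2]1=[CH:4][CH2:7]O[CH2:8]1>>FC(F)(F)O[c:2]1[cH:4][cH:7]o[cH:8]1.[H][H]`

One class holds both reactions shown: taken from left to right as drawn, either one is a loss of dihydrogen from a five-membered ring (a 1,4-elimination across the ring).

Both reactions start from the same ring of five atoms, four carbons and one oxygen, with C7 and C8 as the two methylene carbons on either side of that oxygen. On the left-hand side of the 2-chlorophenyl member and of the trifluoromethoxy member stands this ring alone, with its one double bond between C4 and C2. On the right-hand side stand two molecules: a furan ring and dihydrogen.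

The new bond on the right is H7-H8, made from one hydrogen of C7 and one of C8. Gone are H7-C7 and C8-H8. In the ring, C7-C4 rises to a double bond, C2-C8 rises to a double bond, and C4-C2 drops to a single bond.

The one group that changes is the one on C2: a 2-chlorophenyl ring in the 2-chlorophenyl member, and a trifluoromethoxy group, joined through its oxygen, in the trifluoromethoxy member. It sits on C2 on both sides. That puts it on the shared atom of C4-C2 and C2-C8, next to C8, which gives up H8, and two bonds from C7, which gives up H7.

Gas phase and electronic energy are common to the four reaction energies; right-hand side less left-hand side, taken between the separate, relaxed molecules of the two sides: that is either member's reaction energy; lower means further towards the negative; at 1.0 kcal/mol or less apart, two reaction energies are too close to call; the structures of reactants and products were optimised once, at B3LYP-D3(BJ)/def2-SVP, and both levels use them.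

The 2-chlorophenyl member's reaction energy at B3LYP-D3(BJ)/def2-SVP amounts to 12.8 kcal/mol, the trifluoromethoxy member's to 15.7 kcal/mol: a difference of 2.9 kcal/mol, and the 2-chlorophenyl member lies lower.

At B3LYP-D3(BJ)/def2-TZVP the reaction energy of the 2-chlorophenyl member is 12.3 kcal/mol and that of the trifluoromethoxy member 15.6 kcal/mol; the difference comes to 3.3 kcal/mol, and the lower value belongs to the 2-chlorophenyl member.

On paper, the trifluoromethoxy member's reaction forwards and the 2-chlorophenyl member's backwards add up to an exchange, whose energy is the trifluoromethoxy member's reaction energy less the 2-chlorophenyl member's.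

On going from B3LYP-D3(BJ)/def2-SVP to B3LYP-D3(BJ)/def2-TZVP the reaction energy of the 2-chlorophenyl member shifts by -0.5 kcal/mol, the one of the trifluoromethoxy member by -0.1 kcal/mol: the difference goes from +2.9 kcal/mol to +3.3 kcal/mol, a change of 0.4 kcal/mol.

The count for this class covers 213 pairs built from 178 reactions: 0.1 kcal/mol is the median size of a difference's change, 1.0 kcal/mol that of a reaction energy's shift; in eight pairs out of ten the change is 0.2 kcal/mol or less; 88 pairs can be ranked at B3LYP-D3(BJ)/def2-SVP, and at B3LYP-D3(BJ)/def2-TZVP the ranking is unchanged in 85, reversed in none and lost, as too close, in 3; this pair was itself counted.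

Given a further pair from this class, the difference at B3LYP-D3(BJ)/def2-SVP is kept as the estimate at B3LYP-D3(BJ)/def2-TZVP, with 0.2 kcal/mol either way covering eight cases out of ten; the ranking is kept in 85 of 88 ranked pairs; one reaction energy alone shifts by 1.0 kcal/mol in the median, at least double the 0.1 kcal/mol of a difference; the accuracy of either level is not what these counts test.

This pair: a change of 0.4 kcal/mol in the difference, outside the 0.2 kcal/mol that covers eight pairs in ten; the 2-chlorophenyl member stays the lower member, at B3LYP-D3(BJ)/def2-SVP and at B3LYP-D3(BJ)/def2-TZVP.

How often such an estimate holds was counted on some computed cases of the class; for further cases it may hold less often.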